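`C[Si:6](C)(C)[N:8]1CC[C:7]1=[O:1]>>C[Si:6](C)(C)[O:1][C:7]1=[N:8]CC1`

`CC(=O)[C@@H]1C[N:8]([Si:6](C)(C)C)[C:7]1=[O:1]>>CC(=O)[C@@H]1C[N:8]=[C:7]1[O:1][Si:6](C)(C)C`

As drawn, from left to right, either reaction is a 1,3-shift of a silyl group from nitrogen to oxygen.

One ring carbon swaps a hydrogen for an acetyl group, and nothing else differs between the two reactants: the hydrogen member has a plain methylene at that position, the acetyl member has the acetyl group there, which also makes that carbon a stereocentre as drawn. Each reactant is a four-membered lactam with a trimethylsilyl group on the ring nitrogen. Labels for my notes: N8 is the ring nitrogen, C7 the carbonyl carbon, O1 its oxygen, Si6 the silicon. Going round the ring from N8: a methylene, then the carbon that varies, then C7. In both members the Si6-O1 bond forms and the Si6-N8 bond breaks. N8-C7 rises to a double bond and C7-O1 drops to a single bond. The acetyl group therefore stands next to a reacting atom: its ring carbon is bonded directly to C7, and that carbon neither gains nor loses a bond. Each product is a silyl imidate. The four-membered ring stays, now with a carbon-nitrogen double bond in it, and the trimethylsilyl group sits on the oxygen outside the ring.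

The kind of energy and the level stay the same throughout: electronic energy, at B3LYP-D3(BJ)/def2-SVP; two barriers that lie 1.0 kcal/mol or less apart count as too close to call; the geometries come from the gas phase for both media; the zero of both barriers is the reactant at its lowest located minimum.

In the gas phase, the hydrogen member has a barrier of 38.8 kcal/mol and the acetyl member one of 41.1 kcal/mol; the gap is 2.3 kcal/mol, and the lower barrier is the hydrogen member's.

In a conductor-like polarizable continuum model of acetonitrile one finds a barrier of 40.8 kcal/mol for the hydrogen member and of 42.6 kcal/mol for the acetyl member; between the two lies a gap of 1.8 kcal/mol, the hydrogen member being the lower.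

The change from the gas phase to the conductor-like model of acetonitrile moves the hydrogen member's barrier by +2.0 kcal/mol and the acetyl member's by +1.5 kcal/mol; the gap between the two, counted as the acetyl member's barrier less the hydrogen member's, changes from +2.3 kcal/mol to +1.8 kcal/mol, by 0.5 kcal/mol.

Among 244 counted pairs that 171 reactions of the class form, a barrier's move has a median size of 0.8 kcal/mol, a gap's move one of 0.2 kcal/mol, and eight of ten gaps move by no more than 0.5 kcal/mol; among the 162 pairs with a called gap in the gas phase the order is the same in the conductor-like model of acetonitrile for 152, the other way round for none and too close to call for 10; this pair is among those counted.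

For a further pair of this class, the gap in the conductor-like model of acetonitrile is estimated as the gap in the gas phase, plus or minus 0.5 kcal/mol in eight cases of ten; the barriers themselves move at least twice as far: 0.8 kcal/mol in the median against 0.2 kcal/mol; the 0.5 kcal/mol comes from the spread of the gaps' moves and holds nothing of the error of the continuum model.

Here the gap moves by 0.5 kcal/mol and so lies within the 0.5 kcal/mol that eight of ten keep; the hydrogen member has the lower barrier in the gas phase and in the conductor-like model of acetonitrile alike: the order holds.

How often such an estimate holds was counted on some computed cases of the class; for further cases it may hold less often.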